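`[CH:7]#[N+:1][O-:5].COC[C:4](C(=O)OC)=[CH2:2]>>COC[C@:4]1(C(=O)OC)[CH:7]=[N:1][O:5][CH2:2]1`

`C[C:7]#[N+:1][O-:5].COC[C:4](C(=O)OC)=[CH2:2]>>COC[C@:4]1(C(=O)OC)[C:7](C)=[N:1][O:5][CH2:2]1`

The pair shown is made of two reactions of a single class: from left to right as drawn, a 1,3-dipolar cycloaddition of a nitrile oxide to an alkene each time.

The hydrogen member and the methyl member share one alkene on the left-hand side: its methylene end C2 is double-bonded to C4, and C4 carries a methoxymethyl group and an ester group. The partner of the alkene in each reaction is a nitrile oxide, a chain of C7, N1 and O5 with a triple bond C7-N1, a positive formal charge on N1 and a negative formal charge on O5. The right-hand side of each reaction is a single neutral molecule with a five-membered ring that runs from C4 through C7, N1, O5 and C2 back to C4. Two bonds form: C7-C4 and O5-C2. No bond is gone. C4-C2 drops to a single bond, and C7-N1 drops to a double bond. The one changed group stands on C7: the hydrogen member has a hydrogen atom there, the methyl member a methyl group. C7 is an atom whose bonds change, and the group sits on it on each side: on the left-hand side at the end of the chain, on the right-hand side on the ring carbon between C4 and N1.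

Structures are not part of the comparison: reactants and products are those optimised at B3LYP-D3(BJ)/def2-SVP for both levels; only the level changes; the reaction energies stay electronic and in the gas phase; a difference of 1.0 kcal/mol or less is too close to call; above that, the lower reaction energy is the more negative or less positive one; right-hand side less left-hand side, taken between the separate, relaxed molecules of the two sides: that is either member's reaction energy.

At B3LYP/def2-SVP, -34.3 kcal/mol is computed as the reaction energy of the hydrogen member, -32.1 kcal/mol as that of the methyl member: the hydrogen member is lower in reaction energy by 2.2 kcal/mol.

At B3LYP-D3(BJ)/def2-SVP the reaction energy of the hydrogen member is -40.1 kcal/mol and that of the methyl member -40.0 kcal/mol; the two differ by 0.1 kcal/mol: too close to call.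

The methyl member's reaction energy less the hydrogen member's equals the energy of an exchange on paper, in which the methyl member's reaction runs forwards and the hydrogen member's backwards.

Putting B3LYP-D3(BJ)/def2-SVP in place of B3LYP/def2-SVP shifts the hydrogen member's reaction energy by -5.8 kcal/mol and the methyl member's by -7.9 kcal/mol; the difference between the two changes by 2.1 kcal/mol, from +2.2 kcal/mol to +0.1 kcal/mol.

In this class, where 865 pairs of 961 reactions are counted, the median shift of a reaction energy is 7.4 kcal/mol in size, the median change of a difference 0.6 kcal/mol; eight in ten differences change by 1.3 kcal/mol or less; ranking is possible at B3LYP/def2-SVP for 597 pairs: at B3LYP-D3(BJ)/def2-SVP the ranking comes out the same in 528, opposite in 8, too close to call in 61; this pair was itself counted.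

Looking ahead to the next pair of this class, the difference at B3LYP/def2-SVP serves as the estimate at B3LYP-D3(BJ)/def2-SVP, to within 1.3 kcal/mol eight times out of ten; of the 597 ranked pairs the ranking survives in 528; single reaction energies are shifted at least twice as much, 7.4 kcal/mol against 0.6 kcal/mol in the median; what is measured is the change of level, not the error of either level.

This pair: a change of 2.1 kcal/mol in the difference, outside the 1.3 kcal/mol that covers eight pairs in ten; the hydrogen member lies lower at B3LYP/def2-SVP, while at B3LYP-D3(BJ)/def2-SVP no lower member can be named.

How often such an estimate holds was counted on some computed cases of the class; for further cases it may hold less often.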